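Reading `COC(=O)[C:2]1=[CH:3]C[CH:7]=[CH:8]1.FC[CH:4]=[O:9]>>COC(=O)[C:2]1=[CH:8][C@H:7]2C[C@@H:3]1[C@@H:4](CF)[O:9]2`, I have two new bonds to make: C3-C4 forms and C7-O9 forms. None of the drawn bonds comes apart entirely. C4-O9 drops to a single bond. C3-C2 drops to a single bond, and C8-C7 drops to a single bond. C2-C8 rises to a double bond. I check the skeleton next. The ester group stands on C2, C4 carries the fluoromethyl group, and a methylene carbon links C3 to C7. The step drawn here, read from left to right, is a hetero-Diels-Alder reaction of a diene with a heterodienophile. At the saddle point the reacting atoms form a ring of six atoms, and the shape is endo. The saddle point and the minima on both sides were optimised at B3LYP-D3(BJ)/def2-SVP. Every other level here is a single point on those geometries. Two things are open for me. How high is this barrier at each level? And by how much does each level shift it from the value at the geometry's own level?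

I fix my reference now. Here the level is B3LYP-D3(BJ)/def2-SVP in the gas phase, energies are told in electronic energy and a barrier is measured from the separated molecules, save where something else is named. My starting value is a 12.4 kcal/mol barrier in electronic energy above the separated molecules at B3LYP-D3(BJ)/def2-SVP in the gas phase. On to the other levels, one at a time. The next level in line brings a 13.7 kcal/mol barrier in electronic energy above the separated molecules at M06-2X/6-31G(d)//B3LYP-D3(BJ)/def2-SVP in the gas phase. With the basis set swapped, I write down an 18.5 kcal/mol barrier in electronic energy above the separated molecules at M06-2X/def2-TZVP//B3LYP-D3(BJ)/def2-SVP in the gas phase. The last level on my list gives me a 15.6 kcal/mol barrier in electronic energy above the separated molecules at ωB97X-D/def2-SVP//B3LYP-D3(BJ)/def2-SVP in the gas phase.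

Now the two ends of the step. I begin again at the geometry's own level, with a reaction energy that comes to -13.8 kcal/mol in electronic energy between the separate, relaxed molecules of the two sides at B3LYP-D3(BJ)/def2-SVP in the gas phase. The next level in line has a reaction energy that comes to -19.8 kcal/mol in electronic energy between the separate, relaxed molecules of the two sides at M06-2X/6-31G(d)//B3LYP-D3(BJ)/def2-SVP in the gas phase. Swapping the basis set, I note a reaction energy that comes to -13.7 kcal/mol in electronic energy between the separate, relaxed molecules of the two sides at M06-2X/def2-TZVP//B3LYP-D3(BJ)/def2-SVP in the gas phase. I close this list with a reaction energy that comes to -18.3 kcal/mol in electronic energy between the separate, relaxed molecules of the two sides at ωB97X-D/def2-SVP//B3LYP-D3(BJ)/def2-SVP in the gas phase.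

One job remains: the shift of the barrier at each level, in the same order. I take them singly. Set against B3LYP-D3(BJ)/def2-SVP, M06-2X/6-31G(d)//B3LYP-D3(BJ)/def2-SVP raises the barrier, counted from the separated molecules, by 1.3 kcal/mol; both barriers are in electronic energy in the gas phase. Next in line is the swapped basis set. Set against B3LYP-D3(BJ)/def2-SVP, M06-2X/def2-TZVP//B3LYP-D3(BJ)/def2-SVP raises the barrier, counted from the separated molecules, by 6.1 kcal/mol; both barriers are in electronic energy in the gas phase. That leaves one level. Set against B3LYP-D3(BJ)/def2-SVP, ωB97X-D/def2-SVP//B3LYP-D3(BJ)/def2-SVP raises the barrier, counted from the separated molecules, by 3.2 kcal/mol; both barriers are in electronic energy in the gas phase.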